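At the reactant end of the path, every bond stands as drawn in the bicyclic lactone `C[C:11]1=[CH:10][C@@H:2]2[C:6](=O)[O:9][C@H:8]1[C:3](C(F)(F)F)=[C:4]2C`. The reaction as drawn is `C[C:11]1=[CH:10][C@@H:2]2[C:6](=O)[O:9][C@H:8]1[C:3](C(F)(F)F)=[C:4]2C>>C[c:11]1[cH:10][cH:2][c:4](C)[c:3](C(F)(F)F)[cH:8]1.O=[C:6]=[O:9]`. As drawn, from left to right, this step is a retro-Diels-Alder loss of carbon dioxide from the bicyclic adduct of a 2-pyrone and an alkyne. The bridgehead carbons C2 and C8 each carry a hydrogen and are joined by three bridges of two atoms each. In one bridge, C10 and C11 share a double bond, and C11 carries a methyl group. In the second, C3 and C4 share a double bond, with the trifluoromethyl group on C3 and a methyl group on C4. The third bridge is the lactone unit: C6, with its carbonyl oxygen, bonded to the ring oxygen O9. Each pair of bridges closes a six-membered ring.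

Two bonds break, and they differ in kind. C2-C6 is a carbon-carbon bond from one bridgehead to the carbonyl carbon, and C8-O9 is a carbon-oxygen bond from the other bridgehead to the ring oxygen. The unit of C6 and O9 leaves as carbon dioxide. The carbons C2, C10, C11, C8, C3 and C4 remain joined as a benzene ring, with methyl groups on C11 and C4, the trifluoromethyl group on C3, and hydrogens on C2, C10 and C8.

Unless something else is named, an energy here is an electronic energy at B3LYP-D3(BJ)/def2-SVP in the gas phase, and a barrier is counted from the minimum at the reactant end of the path. Bond orders are Wiberg bond orders in the IAO basis. The bonds to watch are C2-C6 and C8-O9: at 3% of the stretch of the path in which the bonds change the electronic energy at B3LYP-D3(BJ)/def2-SVP in the gas phase is 5.7 kcal/mol above the minimum at the reactant end of the path, with C2-C6 at 1.57 Å (bond order 0.87), C8-O9 at 1.58 Å (0.82).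

How high is the barrier to the loss of carbon dioxide? The calculation gives a 16.3 kcal/mol barrier in electronic energy above the minimum at the reactant end of the path at B3LYP-D3(BJ)/def2-SVP in the gas phase. Beside it stands a 20.5 kcal/mol barrier in electronic energy above the minimum at the reactant end of the path at ωB97M-V/def2-TZVP//B3LYP-D3(BJ)/def2-SVP in the gas phase.

Where does the transition state lie? The transition state comes at 36% of the stretch of the path in which the bonds change. Judged by how far the bond changes have come, the transition state is early. Along the path the bonds change in one stage.

Do C2-C6 and C8-O9 change together or one after the other? Along the path C2-C6 lags behind C8-O9. For the two bonds taken singly, C8-O9 is half changed at 36% of the stretch of the path in which the bonds change, and C2-C6 is half changed at 51% of that stretch.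

The same two bonds, C2-C6 and C8-O9, are the ones to look at once more, now toward the product side: at 96% of the stretch of the path in which the bonds change the electronic energy at B3LYP-D3(BJ)/def2-SVP in the gas phase is 20.5 kcal/mol below the minimum at the reactant end of the path, with C2-C6 at 2.35 Å (bond order 0.09), C8-O9 at 2.37 Å (0.02).

At 96% of that stretch the path is not yet at its end: the energy there lies 29.1 kcal/mol above the minimum at the product end of the path. The step as a whole has a reaction energy in electronic energy between the minima at the two ends of the path at B3LYP-D3(BJ)/def2-SVP in the gas phase that comes to -49.6 kcal/mol.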